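`C/[N:9]=[C:3](\C(F)(F)F)[N:7]=[N+:1]=[N-:4]>>C[n:9]1[c:3](C(F)(F)F)[n:7][n:1][n:4]1`

`C/[N:9]=[C:3](\c1cccc([N+](=O)[O-])c1)[N:7]=[N+:1]=[N-:4]>>C[n:9]1[c:3](-c2cccc([N+](=O)[O-])c2)[n:7][n:1][n:4]1`

Each of the two reactions drawn here, read from left to right, is an azide-tetrazole ring closure.

The trifluoromethyl member and the 3-nitrophenyl member share one reacting frame. In each open molecule, C3 carries a double bond to N9, and N9 bears a methyl group. C3 also carries the azide chain, in which N7 is bonded to C3, N1 is the central nitrogen and N4 is the terminal nitrogen. As drawn, N1 has a formal positive charge and N4 a formal negative charge. In each reaction the end of the chain closes onto N9: N9-N4 forms, and no bond breaks. C3-N7 gains double-bond character. N9-C3, N7-N1 and N1-N4, each drawn double in the open molecule, become ring bonds of the product. The one change between the two reactions is the group on C3. In the trifluoromethyl member, that group is a carbon bearing three fluorine atoms. In the 3-nitrophenyl member, it is a benzene ring joined to C3 through a ring carbon, with a nitro group at the meta position to that link. C3 keeps its three neighbours and stands next to N9, an atom that gains a bond. Each product is a tetrazole, and its ring is five-membered, with four nitrogen atoms and one carbon atom. The ring runs through N9, N4, N1, N7 and C3, with the methyl group on N9 and the varied group on C3.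

The numbers compared are electronic energies at B3LYP-D3(BJ)/def2-SVP; either member's barrier starts from the reactant at its lowest located minimum; the energies in both media rest on the geometries optimised in the gas phase; two barriers that lie 1.0 kcal/mol or less apart count as too close to call.

In the gas phase, the trifluoromethyl member has a barrier of 14.6 kcal/mol and the 3-nitrophenyl member one of 13.0 kcal/mol: the two lie 1.6 kcal/mol apart, and the 3-nitrophenyl member has the lower barrier.

The trifluoromethyl member comes to a barrier of 14.2 kcal/mol in a conductor-like polarizable continuum model of acetonitrile, the 3-nitrophenyl member to one of 12.7 kcal/mol; between the two lies a gap of 1.5 kcal/mol, the 3-nitrophenyl member being the lower.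

Going from the gas phase to the conductor-like model of acetonitrile, the barrier of the trifluoromethyl member moves by -0.4 kcal/mol, that of the 3-nitrophenyl member by -0.3 kcal/mol; with its sign, as the 3-nitrophenyl member's barrier less the trifluoromethyl member's, the gap reads -1.6 kcal/mol and then -1.5 kcal/mol: a move of 0.1 kcal/mol.

For the 424 pairs counted in this class, which 368 reactions make up, by size, the median move is 1.0 kcal/mol for a barrier and 0.3 kcal/mol for a gap, and eight gaps of ten move by 0.5 kcal/mol or less; of the 82 pairs whose gap is called in the gas phase, the order in the conductor-like model of acetonitrile is the same in 59, the reverse in none and too close to call in 23; the count takes in this pair too.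

As for a further pair of this class, what the gap is in the gas phase serves as the estimate in the conductor-like model of acetonitrile, and eight of ten stay within 0.5 kcal/mol of that; the barriers themselves move at least twice as far: 1.0 kcal/mol in the median against 0.3 kcal/mol; none of these numbers says how accurate the continuum model is.

With 0.1 kcal/mol, the move of this pair's gap lies within the allowance of 0.5 kcal/mol; the pair's order holds: the 3-nitrophenyl member has the lower barrier in the gas phase and in the conductor-like model of acetonitrile.

How often such an estimate holds was counted on some computed cases of the class; for further cases it may hold less often.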